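Read from the drawn structures, the case is a ring closure between two open-chain molecules: partner A is `C=CC[N+:6](=[CH2:9])[O-:4]`, which bears O4, N6 and C9, and partner B is `[CH2:7]=[CH:3]C(=O)C(F)(F)F`, which bears C3 and C7. In partner A the nitrogen N6 carries a formal positive charge, an allyl group, a double bond to the methylene carbon C9 and a single bond to the negatively charged oxygen O4. In partner B the alkene carbon C3 bears a ketone carbonyl group, which in turn carries a trifluoromethyl group, and C7 is an unsubstituted methylene end. Two bonds form, C9-C3 and O4-C7. The product `C=CC[N:6]1[CH2:9][C@@H:3](C(=O)C(F)(F)F)[CH2:7][O:4]1` contains a saturated ring of five atoms in which C3 keeps its acyl group. In the same step C9-N6 drops to a single bond, and C3-C7 drops to a single bond.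

From the structures alone, the forecaster reasoned that the acyl group on C3 pulls electron density out of the double bond of partner B. It reasoned that C7 should then be the most electrophilic site. The forecaster thought that the oxygen end of partner A is its strongest donor site, so that O4 would seek C7. The oxygen-carbon bond was expected to be further along and shorter at the saddle point, and the carbon-carbon bond was expected to stay longer. The forecaster argued that this electronic pairing should keep the barrier low.

The reacting atoms form a ring of five atoms at the saddle point, in the exo arrangement, with the ketone carbonyl group s-cis to the reacting C3-C7 double bond. The optimised structure has 2.36 Å for C9-C3 and 1.86 Å for O4-C7 at the transition state. For the carbon-carbon distance, the forecast of 2.32 Å for C9-C3 came out 0.04 Å too short, which counts as a hit. The forecast of 2.05 Å for O4-C7 came out 0.19 Å too long.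

How far has each bond come? Here by bond order is meant the Wiberg bond order in the IAO basis, by charge the IAO charge, at B3LYP-D3(BJ)/def2-SVP. The analysis finds that C9-C3 stands at 29% of its change in bond order at the transition state, and that O4-C7 stands at 50% of its change in bond order. In the reaction coordinate itself, of the stretching of the two forming bonds in the imaginary mode, O4-C7 makes up 55%. On the question of relative advance, the blind forecast that O4-C7 would be further along than C9-C3 at the transition state has the numbers leaning in its favour: they put O4-C7 ahead, though not by enough on every measure for a firm call. As to its place between the two ends of the path, the transition state is early, and the path runs in one stage.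

Which partner gives electrons is a question for the frontier orbitals: the gap from the HOMO of partner B to the LUMO of partner A at B3LYP-D3(BJ)/def2-SVP, 7.3 eV, is larger than the gap from the HOMO of partner A to the LUMO of partner B at B3LYP-D3(BJ)/def2-SVP, 3.4 eV.

How high is the climb? Throughout, energies are given in electronic energy at ωB97M-V/def2-TZVP//B3LYP-D3(BJ)/def2-SVP in the gas phase, unless something else is named, and a barrier is counted from the complex of the two partners. The calculation gives a barrier in electronic energy above the complex of the two partners at ωB97M-V/def2-TZVP//B3LYP-D3(BJ)/def2-SVP in the gas phase that comes to 8.4 kcal/mol. With regard to that height, the blind forecast of 11.5 kcal/mol for the barrier in electronic energy above the complex of the two partners at ωB97M-V/def2-TZVP//B3LYP-D3(BJ)/def2-SVP in the gas phase came out 3.1 kcal/mol too high. The step ends with a -27.4 kcal/mol reaction energy in electronic energy between the minima at the two ends of the path at ωB97M-V/def2-TZVP//B3LYP-D3(BJ)/def2-SVP in the gas phase.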